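How does this bridged ether come apart, and how high is the climb on the way?

Let us begin with the drawing, since it already tells you a good deal: `CC[C@:2]12O[C@H:4]([CH:8]=[CH:3]1)[C:1](C(F)(F)F)=[C:7]2C(F)(F)F>>CC[c:2]1o[cH:4][c:1](C(F)(F)F)[c:7]1C(F)(F)F.[CH:3]#[CH:8]`. C2 carries the ethyl group, and C4 carries a hydrogen. The oxygen bridges these two carbons. C2 is also joined to C7, and C4 to C1, and each of C1 and C7 bears a trifluoromethyl group. C3 and C8 are linked by a double bond and form the other two-carbon bridge. The bonds that break are C2-C3 and C4-C8, and that releases C3 and C8 as acetylene.

The step drawn here, read from left to right, is a retro-Diels-Alder loss of an alkyne from a 7-oxanorbornadiene to a furan.

Someone looking only at these structures would start with the height of the climb. The forecaster reasoned that forming the furan should ease the climb, but it thought that acetylene would do nothing to stabilise the product side. It judged that the trifluoromethyl groups would raise the barrier slightly. The forecaster argued that the ethyl group on C2 would help that carbon bear its stretching bond to C3. The two breaking bonds would differ too. The forecaster expected C2-C3 to change before C4-C8, reasoning from the ethyl group on C2 and the hydrogen on C4. It thought that C2-C3 would be the weaker bond of the two. Both bonds would have to stretch considerably, so the forecaster expected a central transition state. The forecaster also expected one stage, with no intermediate.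

Now let us walk along the path, with two conventions settled at the outset. Unless something else is named, an energy here is an electronic energy at B3LYP-D3(BJ)/def2-SVP in the gas phase, and a barrier is counted from the minimum at the reactant end of the path. By bond order is meant the Wiberg bond order in the IAO basis.

The two bonds to watch are C2-C3 and C4-C8. At 1% of the stretch of the path in which the bonds change the electronic energy at B3LYP-D3(BJ)/def2-SVP in the gas phase is 5.2 kcal/mol above the minimum at the reactant end of the path, with C2-C3 at 1.67 Å (bond order 0.89), C4-C8 at 1.63 Å (0.92).

Where does the transition state lie? The transition state comes at 52% of the stretch of the path in which the bonds change. The blind forecast that the transition state would be central holds: judged by how far the bond changes have come at the transition state, 60% on average (under 40% early, over 60% late), the transition state is central; the per cent of the stretch says where it lies on the way, which is another measure.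

Do C2-C3 and C4-C8 change together or one after the other? The blind forecast that C2-C3 would change before C4-C8 along the path does not hold: along the path C2-C3 and C4-C8 change together. C2-C3 is half changed at 45% of the stretch of the path in which the bonds change, and C4-C8 is half changed at 45% of that stretch. At the saddle point itself, C2-C3 and C4-C8 are about equally far along at the transition state.

As for the shape of the path, the blind forecast that the path would run in one stage holds: along the path the bonds change in one stage.

How high is the climb? The climb comes out as a barrier of 39.8 kcal/mol in electronic energy above the minimum at the reactant end of the path at ωB97M-V/def2-TZVP//B3LYP-D3(BJ)/def2-SVP in the gas phase. Beside it stands a barrier of 35.2 kcal/mol in electronic energy above the minimum at the reactant end of the path at B3LYP-D3(BJ)/def2-SVP in the gas phase. The blind forecast of 32.0 kcal/mol for the barrier in electronic energy above the minimum at the reactant end of the path at B3LYP-D3(BJ)/def2-SVP in the gas phase lies 3.2 kcal/mol under the calculated value.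

Return now to C2-C3 and C4-C8 on the far side of the saddle point. At 95% of the stretch of the path in which the bonds change the electronic energy at B3LYP-D3(BJ)/def2-SVP in the gas phase is 20.7 kcal/mol above the minimum at the reactant end of the path, with C2-C3 at 2.54 Å (bond order 0.06), C4-C8 at 2.58 Å (0.06). The point at 95% of that stretch is not the path's end: its energy stands 11.8 kcal/mol above the minimum at the product end of the path. The calculation gives an 8.9 kcal/mol reaction energy in electronic energy between the minima at the two ends of the path at B3LYP-D3(BJ)/def2-SVP in the gas phase.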